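Student: When someone quotes the barrier of this rearrangement, which number do they mean?

Tutor: Look at the molecule before any number. The reactant `CCC[C@H:5]([CH2:7][CH:8]=[CH2:2])[CH:1]=[CH2:6]` has a propyl chain on C5, and C5 also carries a vinyl group, C1 and C6, and an allyl group, C7, C8 and C2. Nothing but hydrogen sits on the other reacting carbons. To reach `CCC/[CH:5]=[CH:1]\[CH2:6][CH2:2][CH:8]=[CH2:7]`, C2-C6 forms and C7-C5 breaks. C5-C1 rises to a double bond and C8-C7 rises to a double bond. C2-C8 drops to a single bond and C1-C6 drops to a single bond. The reacting atoms form a ring of six atoms at the transition state, a chair.

A forecaster who saw only the structures reasoned that no charges or radicals would arise, so the barrier should be that of an ordinary thermal hexadiene shift. It reasoned that the cis alkene in the product would put the propyl group pseudo-axial in the chair, so the barrier should move up slightly. For the reaction energy, the forecaster argued that trading a terminal alkene for an internal one should release energy, and it thought that the cis geometry and the lost branch would give part of this back.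

Now a convention is needed: barriers are counted from the reactant at its lowest located minimum; unless something else is named they are given in electronic energy, in the gas phase, at ωB97M-V/def2-TZVP//B3LYP-D3(BJ)/def2-SVP. For the saddle point the calculation finds a barrier in electronic energy above the reactant at its lowest located minimum at ωB97M-V/def2-TZVP//B3LYP-D3(BJ)/def2-SVP in the gas phase that comes to 38.6 kcal/mol. On this height, the blind forecast of 35.0 kcal/mol for the barrier in electronic energy above the reactant at its lowest located minimum at ωB97M-V/def2-TZVP//B3LYP-D3(BJ)/def2-SVP in the gas phase lies 3.6 kcal/mol under the calculated value. Between the two sides stands a reaction energy of 0.0 kcal/mol in electronic energy between the separate, relaxed molecules of the two sides at ωB97M-V/def2-TZVP//B3LYP-D3(BJ)/def2-SVP in the gas phase. The blind forecast of -3.0 kcal/mol for the reaction energy in electronic energy between the separate, relaxed molecules of the two sides at ωB97M-V/def2-TZVP//B3LYP-D3(BJ)/def2-SVP in the gas phase lies 3.0 kcal/mol under the calculated value.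

The same saddle point carries other numbers, one for each kind of energy. With zero-point energy, going from electronic energy to electronic energy with zero-point energy at B3LYP-D3(BJ)/def2-SVP in the gas phase moves the barrier, counted from the reactant at its lowest located minimum, by 0.4 kcal/mol, which counts as about the same. Next, going from electronic energy to enthalpy at B3LYP-D3(BJ)/def2-SVP in the gas phase lowers the barrier, counted from the reactant at its lowest located minimum, by 1.2 kcal/mol. The harmonic free energy yields a barrier in free energy (harmonic, 1 atm) above the reactant at its lowest located minimum at ωB97M-V/def2-TZVP//B3LYP-D3(BJ)/def2-SVP in the gas phase that comes to 39.9 kcal/mol. With the other treatment of the low modes, going from electronic energy to free energy (low modes after Grimme, 1 atm) at B3LYP-D3(BJ)/def2-SVP in the gas phase moves the barrier, counted from the reactant at its lowest located minimum, by 0.8 kcal/mol, which counts as about the same. The standard state of a free energy for dissolved species is a fixed reference concentration, whereas for a gas it is a fixed reference pressure. At the molar standard state there is a barrier in free energy (harmonic, 1 M) above the reactant at its lowest located minimum at ωB97M-V/def2-TZVP//B3LYP-D3(BJ)/def2-SVP in the gas phase that comes to 39.9 kcal/mol.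

The starting point of the count is a further choice. Counted from where the path itself ends on the reactant side, the computed structures yield a barrier in electronic energy above the minimum at the reactant end of the path at ωB97M-V/def2-TZVP//B3LYP-D3(BJ)/def2-SVP in the gas phase that comes to 36.6 kcal/mol.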